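The first thought on seeing `[nH]1[c:8](nc(n1)-c1nc2c(cccc2)n1C)[O-:9].[Cl:2][CH2:1]C(=O)NC>>Cn1c(nc2ccccc21)-c1n[c:8]([nH]n1)[O:9][CH2:1]C(=O)NC.[Cl-:2]` would be of an attack on the open methylene carbon C1. As drawn, the step is a substitution of halide by an aryloxide. In the substrate the negative charge sits on O9, which is bonded to the ring carbon C8 of a five-membered triazole ring, and that ring carries a benzimidazole. In the chloroacetamide, C1 bears the chlorine Cl2 and stands next to the amide carbonyl. As drawn, O9-C1 forms and C1-Cl2 breaks.

The forecaster reasoned that O9 would come in from the backside of C1 and expel chloride in one concerted step. The forecaster thought that the neighbouring carbonyl should help this attack. The forecaster argued that the oxygen should still be a poor nucleophile for an anion, because its charge would be spread over the triazole and on into the benzimidazole, though that last part is mistaken, as resonance carries the charge no further than the triazole ring. The forecaster pictured the transition state close to the isolated molecules, or slightly above them, on the electronic surface. The forecaster concluded that joining two species into one should add a free-energy cost, and that this cost would set the barrier. For the geometry, the forecaster judged that a weak nucleophile and a modest driving force should give a somewhat late, fairly central transition state. That picture should leave C1-Cl2 stretched and O9-C1 partly made, and the forecaster committed to a length for each.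

Now to the calculation. The origin of the energies and coordinates is a neural network potential, OrbMol v2. For all that follows, values are gas-phase free energy (298 K, 1 atm, low modes after Grimme), measured from the separate molecules, where nothing else is named. How high is the climb for this pair? This step has a barrier that comes to 18.9 kcal/mol. The blind guess of 11.0 kcal/mol for the barrier lay 7.9 kcal/mol too low. For the two sides of the equation, the calculation returns a reaction energy of 16.7 kcal/mol between the separated, relaxed molecules of both sides. Measured that way and at this level, the step is uphill, so the guess of a modest driving force did not hold. The barrier comes from one starting conformer.

Next comes the shape around the attacked carbon, where the optimised structure shows an angle O9-C1-Cl2 of 172° in the transition structure. The charges and the Wiberg bond orders are those of GFN2-xTB. On the movement of charge between the partners, the substrate has given up charge at the transition state, and the chloroacetamide has taken up charge at the transition state. The two bonds at C1 show a bond order of 0.46 for O9-C1 at the saddle and a bond order of 0.36 for C1-Cl2. On the other side of the oxygen stands a bond order of 1.30 for C8-O9.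

Now the distances, with the carbon-chlorine bond taken up here. The chloroacetamide has C1-Cl2 at 1.80 Å at the path's start, against C1-Cl2 measuring 2.40 Å at the saddle point. The guess of 2.17 Å for C1-Cl2 turned out 0.23 Å too short. For the new carbon-oxygen bond, the computed structures have an O9-C1 distance of 1.44 Å at the product end and O9-C1 measuring 1.88 Å in the transition state. The forecast of 1.93 Å for O9-C1 came out 0.05 Å too long. The potential approximates ωB97M-V in def2-TZVPD. In a polar solvent, which stabilises the halide ion, such an alkylation as a rule runs downhill; the uphill reaction energy holds for the gas phase.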